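Start with the structures as drawn. The hydroxy member is `N/[C:9](O)=[C:2](\N)C[C:4](O)=[O:1]`, and the amino member is `N[C:4](C/[C:2](N)=[C:9](/N)O)=[O:1]`. In each, C2 and C9 share a double bond. C2 carries an amino group, and C9 carries an amino and a hydroxy group. A single methylene links C2 to the carbonyl carbon C4, which is double-bonded to O1. The one thing that changes is the remaining group on C4: hydroxy in one case, amino in the other. That group sits directly on an atom that takes on a new bond.

Two bonds must be made. C4-C2 forms, and with the methylene already in place it closes a three-membered carbon ring. C9-O1 forms and closes a four-membered ring holding O1, fused to the small one. C9-C2 drops to a single bond, and C4-O1 drops to a single bond. The four reacting atoms make a ring of four at the transition state. For the hydroxy member the whole change is `N/[C:9](O)=[C:2](\N)C[C:4](O)=[O:1]>>N[C@:9]1(O)[O:1][C@@:4]2(O)C[C@:2]21N`.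

What would one guess from the drawings alone? The forecaster reasoned that an amino group on C4 feeds electron density into the carbonyl more strongly than a hydroxy group. It reasoned that C4 should then be a poorer partner for C2, and that O1 should be less willing to give up its double bond. The forecaster argued that the conjugation given up at C4 would cost more with the amino group. It expected a product-like transition state to feel that cost. The forecaster also judged the hydroxy group to be the smaller one at the ring junction.

Now the energies, and the convention comes along: what follows is electronic energy at ωB97M-V/def2-TZVP on geometries from B3LYP-D3(BJ)/def2-SVP in the gas phase wherever nothing else is named, with each barrier counted from the minimum at the reactant end of the path. For the two climbs, the barrier in electronic energy above the minimum at the reactant end of the path at ωB97M-V/def2-TZVP//B3LYP-D3(BJ)/def2-SVP in the gas phase of the hydroxy member and that of the amino member lie 0.1 kcal/mol apart, which counts as about the same. On the pair of barriers: the blind forecast that the hydroxy member would have the lower barrier does not hold: the barrier in electronic energy above the minimum at the reactant end of the path at ωB97M-V/def2-TZVP//B3LYP-D3(BJ)/def2-SVP in the gas phase for the amino member, 56.8 kcal/mol, and that for the hydroxy member, 56.7 kcal/mol, are about the same.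

The end point of the step comes next: the reaction energy in electronic energy between the minima at the two ends of the path at ωB97M-V/def2-TZVP//B3LYP-D3(BJ)/def2-SVP in the gas phase for the amino member, 43.3 kcal/mol, is lower than that for the hydroxy member, 47.0 kcal/mol. As for where the saddle point sits, the transition state is late in both members.

Then the transition states themselves, with one note on terms: the charges are IAO charges and the bond orders are of Wiberg's kind, in the IAO basis, at B3LYP-D3(BJ)/def2-SVP. The changed group stands on C4. C4-C2 is the bond to ask about, and the two members are about the same in the share of its change in bond order that C4-C2 has made and the charge on C9, all at the transition state. The charge on C4 itself is another matter: the charge on C4 at the transition state of the hydroxy member, 0.44 e, is more positive than that at the transition state of the amino member, 0.35 e. Its neighbour O1 is next, where the charge on O1 at the transition state of the hydroxy member, -0.67 e, is more positive than that at the transition state of the amino member, -0.70 e. At the other end of the carbon-carbon bond, the charge on C2 at the transition state of the hydroxy member, -0.02 e, is more negative than that at the transition state of the amino member, 0.01 e.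

That leaves the ring closure through oxygen: the share of its change in bond order that C9-O1 has made at the transition state of the amino member, 36%, is smaller than that at the transition state of the hydroxy member, 42%. Within each member the two new bonds can be set side by side: at the transition state of the hydroxy member, C9-O1 is less advanced than C4-C2, and at the transition state of the amino member, C9-O1 is less advanced than C4-C2.

The geometries' own method gives a barrier for the hydroxy member of 60.0 kcal/mol in electronic energy above the minimum at the reactant end of the path at B3LYP-D3(BJ)/def2-SVP in the gas phase. Beside it stands a barrier for the amino member of 60.5 kcal/mol in electronic energy above the minimum at the reactant end of the path at B3LYP-D3(BJ)/def2-SVP in the gas phase.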